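`O=[C:2]([N:6]=[N+:9]=[N-:8])[C:7]1(c2cccnc2)CC1`

One bond has to be made and two have to be broken: C7-N6 forms, while C7-C2 and N6-N9 break. As drawn, the step runs `O=[C:2]([N:6]=[N+:9]=[N-:8])[C:7]1(c2cccnc2)CC1>>[N:8]#[N:9].O=[C:2]=[N:6][C:7]1(c2cccnc2)CC1`. The step drawn here, read from left to right, is a Curtius rearrangement.

Read the left side atom by atom. C2 is a carbonyl carbon, bonded to its oxygen, to C7 and to N6. N6 is bonded to C2 on one side and to N9 on the other, and it starts a chain of three nitrogens that runs on through N9 to N8, with a formal positive charge on N9 and a formal negative charge on N8. The molecule holds a three-membered carbon ring and a six-membered pyridine ring. C7 belongs to the carbon ring and also bears the pyridine ring. On the right side, N9 and N8 stand apart as a triple-bonded nitrogen molecule. C7 now stands on N6, and C2-N6 rises to a double bond, so C2 is bonded to its oxygen and to N6 alone. Both rings stay on C7 in the drawing.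

Two matters stay open: where the transition state lies on the path, and in what sequence the three bonds change. Two conventions apply to everything that comes next. Unless something else is named, an energy here is an electronic energy at B3LYP-D3(BJ)/def2-SVP in the gas phase, and a barrier is counted from the minimum at the reactant end of the path. The charges are IAO charges and the bond orders are of Wiberg's kind, in the IAO basis.

Where does the transition state lie? The transition state lies at 22% of the stretch of the path in which the bonds change. The bonds to inspect there are C7-N6, C7-C2 and N6-N9: at 22% of the stretch of the path in which the bonds change the electronic energy at B3LYP-D3(BJ)/def2-SVP in the gas phase is 37.1 kcal/mol above the minimum at the reactant end of the path, with C7-N6 at 2.17 Å (bond order 0.16), C7-C2 at 1.58 Å (0.77), N6-N9 at 1.78 Å (0.50). In the calculation the climb comes out as a barrier in electronic energy above the minimum at the reactant end of the path at B3LYP-D3(BJ)/def2-SVP in the gas phase that comes to 37.1 kcal/mol. Beside it stands a barrier in electronic energy above the minimum at the reactant end of the path at ωB97M-V/def2-TZVP//B3LYP-D3(BJ)/def2-SVP in the gas phase that comes to 29.4 kcal/mol.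

How far have the bond changes come at that transition state? Judged by how far the bond changes have come at the transition state, 34% on average (under 40% early, over 60% late), the transition state is early; the per cent of the stretch says where it lies on the way, which is another measure.

How do C7-N6 and C7-C2 stand against N6-N9 at the same point? At the transition state, C7-N6 is less advanced than N6-N9, and at the transition state, C7-C2 is less advanced than N6-N9.

Do the bonds change together or one after the other? Along the path N6-N9 changes before C7-N6, and along the path N6-N9 changes before C7-C2. Along the path the bonds change in one stage.

Where along the stretch does each bond reach the midpoint of its change? N6-N9 reaches half of its change at 16% of the stretch of the path in which the bonds change; C7-C2 reaches half of its change at 42% of that stretch; C7-N6 reaches half of its change at 47% of that stretch.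

The place to look at next is C7, with its bonds C7-C2 and C7-N6: at 50% of the stretch of the path in which the bonds change the electronic energy at B3LYP-D3(BJ)/def2-SVP in the gas phase is 16.3 kcal/mol above the minimum at the reactant end of the path, with C7-N6 at 1.85 Å (bond order 0.53), C7-C2 at 1.75 Å (0.39), N6-N9 at 2.25 Å (0.05). At 50% of that stretch the path is not yet at its end: the energy there lies 61.2 kcal/mol above the minimum at the product end of the path. The calculation closes with a reaction energy of -44.9 kcal/mol in electronic energy between the minima at the two ends of the path at B3LYP-D3(BJ)/def2-SVP in the gas phase. This step's reaction energy is better taken from ωB97M-V/def2-TZVP, which on the same geometries gives -52.8 kcal/mol.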